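Exam question: on one set of optimised structures, what barrier and what reaction energy does each level of theory give for this step, and what is the shift in the barrier against the level of the geometry?

The step as drawn is `CC[N:3]=[N+:5]=[N-:2].C/[CH:7]=[CH:1]/OC(F)(F)F>>CC[N:3]1[N:5]=[N:2][C@H:7](C)[C@H:1]1OC(F)(F)F`. On the azide, N3 carries the ethyl group, N5 stands in the middle and N2 is the free end. On the alkene, C7 carries the methyl group and C1 carries the oxygen of the trifluoromethoxy group. As drawn, from left to right, this step is a 1,3-dipolar cycloaddition of an azide to an alkene. N3-C1 and N2-C7 are the two bonds that form. C1-C7 drops to a single bond, and N3-N5 drops to a single bond. The drawn product holds a five-membered ring of N3, N5, N2, C7 and C1. At the saddle point, the reacting atoms form a ring of five atoms.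

The saddle point and the minima on both sides were optimised at B3LYP-D3(BJ)/def2-SVP, and each other level is a single point on those structures. Two questions are open. How high is the barrier at the level of the geometry, and what does each single point give in its place?

What follows is electronic energy at B3LYP-D3(BJ)/def2-SVP in the gas phase, with each barrier counted from the separated molecules, wherever nothing else is named. For the saddle point, the calculation has a barrier that comes to 14.8 kcal/mol above the separated molecules, in electronic energy at B3LYP-D3(BJ)/def2-SVP in the gas phase. For the two ends of the step, it has a -33.3 kcal/mol reaction energy between the separate, relaxed molecules of the two sides, in electronic energy at B3LYP-D3(BJ)/def2-SVP in the gas phase.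

The answer continues with the level that shares its basis set with the geometry's level, B3LYP/def2-SVP. Here the saddle point stands at a barrier that comes to 23.2 kcal/mol above the separated molecules, in electronic energy at B3LYP/def2-SVP//B3LYP-D3(BJ)/def2-SVP in the gas phase. Going from B3LYP-D3(BJ)/def2-SVP to B3LYP/def2-SVP//B3LYP-D3(BJ)/def2-SVP, in electronic energy in the gas phase, raises the barrier, counted from the separated molecules, by 8.4 kcal/mol. This single point also returns a -26.1 kcal/mol reaction energy between the separate, relaxed molecules of the two sides, in electronic energy at B3LYP/def2-SVP//B3LYP-D3(BJ)/def2-SVP in the gas phase.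

Next comes B3LYP/6-31G(d), with the basis set changed. Its single point returns a barrier that comes to 22.0 kcal/mol above the separated molecules, in electronic energy at B3LYP/6-31G(d)//B3LYP-D3(BJ)/def2-SVP in the gas phase. Going from B3LYP-D3(BJ)/def2-SVP to B3LYP/6-31G(d)//B3LYP-D3(BJ)/def2-SVP, in electronic energy in the gas phase, raises the barrier, counted from the separated molecules, by 7.2 kcal/mol. The two ends of the step stand at a -27.9 kcal/mol reaction energy between the separate, relaxed molecules of the two sides, in electronic energy at B3LYP/6-31G(d)//B3LYP-D3(BJ)/def2-SVP in the gas phase.

Two further functionals remain, each with its own basis set. The single point at M06-2X/6-311+G(d,p) returns a barrier that comes to 19.9 kcal/mol above the separated molecules, in electronic energy at M06-2X/6-311+G(d,p)//B3LYP-D3(BJ)/def2-SVP in the gas phase. Going from B3LYP-D3(BJ)/def2-SVP to M06-2X/6-311+G(d,p)//B3LYP-D3(BJ)/def2-SVP, in electronic energy in the gas phase, raises the barrier, counted from the separated molecules, by 5.1 kcal/mol. For the two ends of the step, it returns a -37.3 kcal/mol reaction energy between the separate, relaxed molecules of the two sides, in electronic energy at M06-2X/6-311+G(d,p)//B3LYP-D3(BJ)/def2-SVP in the gas phase.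

The last single point, at ωB97M-V/def2-TZVP, returns a barrier that comes to 21.8 kcal/mol above the separated molecules, in electronic energy at ωB97M-V/def2-TZVP//B3LYP-D3(BJ)/def2-SVP in the gas phase. Going from B3LYP-D3(BJ)/def2-SVP to ωB97M-V/def2-TZVP//B3LYP-D3(BJ)/def2-SVP, in electronic energy in the gas phase, raises the barrier, counted from the separated molecules, by 7.0 kcal/mol. For the two ends of the step, the answer closes with a -36.9 kcal/mol reaction energy between the separate, relaxed molecules of the two sides, in electronic energy at ωB97M-V/def2-TZVP//B3LYP-D3(BJ)/def2-SVP in the gas phase.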